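`CC(=O)[C:3]#[N+:8][N-:5]C.C1C[C:7](=[O:6])C1`

An acetyl group sits on C3 of `CC(=O)[C:3]#[N+:8][N-:5]C`, and C3 is drawn with a triple bond to N8. N8 bears the formal positive charge; its neighbour N5 bears the formal negative charge and a methyl group. In `C1C[C:7](=[O:6])C1` the carbonyl carbon C7 stands in a four-membered ring, its two ring neighbours are methylene carbons, and O6 is its carbonyl oxygen.

The step as drawn runs `CC(=O)[C:3]#[N+:8][N-:5]C.C1C[C:7](=[O:6])C1>>CC(=O)[C:3]1=[N:8][N:5](C)[C:7]2(CCC2)[O:6]1`. As drawn, from left to right, this step is a 1,3-dipolar cycloaddition of a nitrile imine to a carbonyl group.

Which bonds change? C3-O6 and N5-C7 are the two new bonds. O6-C7 drops to a single bond, and C3-N8 is drawn triple on the left and double on the right. At the saddle point the reacting atoms form a ring of five atoms.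

Where was that saddle point found? It and the minima on both sides were optimised at B3LYP-D3(BJ)/def2-SVP, and every other level named below is a single point on those geometries. Three questions are open. How high is the barrier at the level of the geometry? What do the other levels give on the same geometries? How far does each of them lie from the first figure?

For the energies, energies are given in electronic energy at B3LYP-D3(BJ)/def2-SVP in the gas phase, unless something else is named, and a barrier is counted from the separated molecules. The calculation finds a barrier of 2.8 kcal/mol in electronic energy above the separated molecules at B3LYP-D3(BJ)/def2-SVP in the gas phase.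

What do the other levels give? The first single point shows a barrier of 9.8 kcal/mol in electronic energy above the separated molecules at B3LYP/def2-SVP//B3LYP-D3(BJ)/def2-SVP in the gas phase. The second delivers a barrier of 10.2 kcal/mol in electronic energy above the separated molecules at B3LYP/6-31G(d)//B3LYP-D3(BJ)/def2-SVP in the gas phase. A third brings a barrier of 7.8 kcal/mol in electronic energy above the separated molecules at B3LYP-D3(BJ)/def2-TZVP//B3LYP-D3(BJ)/def2-SVP in the gas phase. The fourth returns a barrier of 2.6 kcal/mol in electronic energy above the separated molecules at PBE0-D3(BJ)/def2-SVP//B3LYP-D3(BJ)/def2-SVP in the gas phase. The fifth yields a barrier of 10.0 kcal/mol in electronic energy above the separated molecules at M06-2X/def2-TZVP//B3LYP-D3(BJ)/def2-SVP in the gas phase.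

Now the two ends of the step: what separates the product from the reactants at each of these levels? The level of the geometry has a reaction energy in electronic energy between the separate, relaxed molecules of the two sides at B3LYP-D3(BJ)/def2-SVP in the gas phase that comes to -49.0 kcal/mol. The first single point shows a reaction energy in electronic energy between the separate, relaxed molecules of the two sides at B3LYP/def2-SVP//B3LYP-D3(BJ)/def2-SVP in the gas phase that comes to -41.8 kcal/mol. The second delivers a reaction energy in electronic energy between the separate, relaxed molecules of the two sides at B3LYP/6-31G(d)//B3LYP-D3(BJ)/def2-SVP in the gas phase that comes to -41.4 kcal/mol. A third brings a reaction energy in electronic energy between the separate, relaxed molecules of the two sides at B3LYP-D3(BJ)/def2-TZVP//B3LYP-D3(BJ)/def2-SVP in the gas phase that comes to -41.6 kcal/mol. The fourth returns a reaction energy in electronic energy between the separate, relaxed molecules of the two sides at PBE0-D3(BJ)/def2-SVP//B3LYP-D3(BJ)/def2-SVP in the gas phase that comes to -57.0 kcal/mol. The fifth yields a reaction energy in electronic energy between the separate, relaxed molecules of the two sides at M06-2X/def2-TZVP//B3LYP-D3(BJ)/def2-SVP in the gas phase that comes to -51.6 kcal/mol.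

That leaves the barrier again: which way and how far does each single point lie from the level of the geometry? Taking them in the same order, in electronic energy in the gas phase, the change from B3LYP-D3(BJ)/def2-SVP to B3LYP/def2-SVP//B3LYP-D3(BJ)/def2-SVP raises the barrier, counted from the separated molecules, by 7.0 kcal/mol. For the second, in electronic energy in the gas phase, the change from B3LYP-D3(BJ)/def2-SVP to B3LYP/6-31G(d)//B3LYP-D3(BJ)/def2-SVP raises the barrier, counted from the separated molecules, by 7.4 kcal/mol. For the third, in electronic energy in the gas phase, the change from B3LYP-D3(BJ)/def2-SVP to B3LYP-D3(BJ)/def2-TZVP//B3LYP-D3(BJ)/def2-SVP raises the barrier, counted from the separated molecules, by 5.0 kcal/mol. For the fourth, in electronic energy in the gas phase, the change from B3LYP-D3(BJ)/def2-SVP to PBE0-D3(BJ)/def2-SVP//B3LYP-D3(BJ)/def2-SVP moves the barrier, counted from the separated molecules, by 0.2 kcal/mol, which counts as about the same. For the fifth, in electronic energy in the gas phase, the change from B3LYP-D3(BJ)/def2-SVP to M06-2X/def2-TZVP//B3LYP-D3(BJ)/def2-SVP raises the barrier, counted from the separated molecules, by 7.2 kcal/mol.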